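Groups at the reacting atoms come first. In `CC(=O)[C:5]#[N+:2][N-:9]C` an acetyl group sits on C5 and a methyl group on N9; C5 is triple-bonded to N2, which carries the formal plus charge, and N9 carries the formal minus charge. In `c1csc([C:8]#[CH:6])c1` a thiophene ring sits on C8, joined through its carbon next to sulfur, and C6 at the other end of the triple bond carries one hydrogen. The step as drawn: `CC(=O)[C:5]#[N+:2][N-:9]C.c1csc([C:8]#[CH:6])c1>>CC(=O)[c:5]1[n:2][n:9](C)[cH:6][c:8]1-c1cccs1`. As drawn, from left to right, this step is a 1,3-dipolar cycloaddition of a nitrile imine to an alkyne.

Two bonds form: C5-C8 and N9-C6. C5-N2 and C8-C6, each drawn triple in the reactants, are double bonds in a Kekulé drawing of the product. The product `CC(=O)[c:5]1[n:2][n:9](C)[cH:6][c:8]1-c1cccs1` has a new five-membered ring made of C5, N2, N9, C6 and C8, and it carries no formal charges; in it C5 bears the acetyl group, C8 the thiophene ring, N9 the methyl group and C6 its hydrogen.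

On geometries from B3LYP-D3(BJ)/def2-SVP throughout: electronic energies in the gas phase, with barriers from the complex of the two partners. The barrier of this step: 14.8 kcal/mol at B3LYP-D3(BJ)/def2-SVP; 15.6 kcal/mol at B3LYP-D3(BJ)/def2-TZVP; the move, +0.8 kcal/mol. Computed alike, 121 steps of its class show a median move of +0.8 kcal/mol; eight of ten of those steps lie between 0.0 kcal/mol and +1.2 kcal/mol: this step lies inside that span. On a next step computed alike the B3LYP-D3(BJ)/def2-SVP barrier and the class's median together estimate the barrier that B3LYP-D3(BJ)/def2-TZVP would give, allowance 0.8 kcal/mol: among the steps counted the allowance covered eight of ten or more. Left as they are, this step's two barriers are 0.8 kcal/mol apart; the sum with the median is 15.6 kcal/mol, 0.0 kcal/mol the distance left: within the allowance. This step belongs to the 121 steps counted.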